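Two ketenes, one ring. Bonds to make and break in `C[C:6](C)=[C:8]=O.CC(C(C)C)=[C:9]=[O:4]>>C/C(C(C)C)=[C:9]1/[C:6](C)(C)[C:8](=O)[O:4]1`: C6-C9 forms, C8-O4 forms, C6-C8 drops to a single bond and C9-O4 drops to a single bond. Nothing on that list breaks outright: each pair of atoms that gives up a double bond stays joined in the product.

Left side, atom by atom. One partner is dimethyl ketene: C6 carries two methyl groups and is double-bonded to C8, and C8 is double-bonded to an unlabelled oxygen. The other partner is a ketene with a methyl and an isopropyl group on an unlabelled alkene carbon; that carbon is double-bonded to C9, and C9 is double-bonded to O4. Neither molecule carries a formal charge, and neither does the product.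

Right side. C6 has four carbon neighbours: its two methyl groups, C8 and C9. C8 is bonded to C6, to O4 and to its own oxygen, which stays a carbonyl oxygen. C9 is bonded to C6, to O4 and to the unlabelled alkene carbon, and that double bond stays in place. O4 starts as a terminal oxygen and ends as the link between C8 and C9.

Walk the new ring: O4, C8, C6, C9, back to O4. The product ring has four atoms, three carbons and one oxygen, and it is a lactone, with the ring oxygen bonded to a carbonyl carbon. The methyl and isopropyl groups stay on the alkene carbon outside the ring.

Double-bond bookkeeping: four on the left, two on the right, the carbonyl at C8 and the alkene at C9. Seen from the second ketene, its carbon-oxygen double bond adds across the carbon-carbon double bond of dimethyl ketene, with C9 going to C6 and O4 going to C8.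

Energies are electronic, at B3LYP-D3(BJ)/def2-SVP; the barrier is counted from the complex of the two partners; each number in a solvent rests on single points at the gas-phase geometries and is set against the gas phase; 0.5 kcal/mol or less counts as about the same. For this step the calculation finds a barrier of 28.2 kcal/mol in the gas phase. The conductor-like model lowers the barrier by 3.7 kcal/mol in acetonitrile and lowers it by 1.9 kcal/mol in toluene. SMD lowers the barrier by 3.6 kcal/mol in acetonitrile and lowers it by 1.4 kcal/mol in toluene. For each solvent the two continuum models, the conductor-like one and SMD, give barriers within 0.5 kcal/mol of each other. The charges are IAO charges. The labelled atoms are C6 and C8 of dimethyl ketene and C9 and O4 of the other ketene, where C6-C9 forms, C8-O4 forms, C6-C8 drops to a single bond and C9-O4 drops to a single bond. The labelled atoms bear 0.11 e more charge, whatever its sign, at the transition state than at the reactant end of the path. In every 100 of the 2,962 steps computed alike whose labelled atoms bear over 0.10 e more charge, signs aside, at the transition state, acetonitrile in the conductor-like model lowers the barrier in 71, raises it in 9 and leaves it about the same in 20: this step belongs to the 71 with the lower barrier; in SMD acetonitrile lowers this step's barrier.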